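I start with what is drawn. The diazo partner is `CC(=O)[C:8](C)=[N+:9]=[N-:2]`. Its C8 carries an acetyl group and a methyl group, and N2 is the terminal nitrogen. The alkyne of the chloro member is `[CH:4]#[C:1]Cl`. The alkyne of the cyano member is `[CH:4]#[C:1]C#N`. C4 carries a hydrogen in both alkynes. C1 carries the chlorine atom in one and the cyano group in the other. That is the one change. Now I write the step: `CC(=O)[C:8](C)=[N+:9]=[N-:2].Cl[C:1]#[CH:4]>>CC(=O)[C@@:8]1(C)[N:9]=[N:2][C:1](Cl)=[CH:4]1`. C8-C4 forms. N2-C1 forms. C8-N9 drops to a single bond. The product `CC(=O)[C@:8]1(C)[CH:4]=[C:1](Cl)[N:2]=[N:9]1` has a five-membered ring of C8, N9, N2, C1 and C4, with a double bond between C1 and C4. The group that varies sits on C1, and C1 is an end of the new bond N2-C1. I settle that: the change stands right on a reacting atom.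

What would one expect from this? The forecaster reasoned that the acetyl group would lower the frontier orbital on C8. It reasoned that the dipole would donate into the alkyne. The cyano group should pull the accepting orbital of the alkyne down sharply, with a large coefficient at C4. The chlorine atom should withdraw weakly and would donate its lone pairs into the triple bond. It would activate the alkyne far less. The forecaster concluded that the cyano member should have the lower barrier, and it guessed a size for the gap.

Energies are given in electronic energy at ωB97M-V/def2-TZVP//B3LYP-D3(BJ)/def2-SVP in the gas phase, unless something else is named, and a barrier is counted from the separated molecules. The blind forecast that the cyano member would have the lower barrier holds: the barrier in electronic energy above the separated molecules at ωB97M-V/def2-TZVP//B3LYP-D3(BJ)/def2-SVP in the gas phase for the chloro member, 16.3 kcal/mol, is higher than that for the cyano member, 12.6 kcal/mol. As to the size of the gap, the blind forecast of 4.0 kcal/mol for the gap by which the cyano member would lie below the other, both barriers taken in electronic energy above the separated molecules at ωB97M-V/def2-TZVP//B3LYP-D3(BJ)/def2-SVP in the gas phase, came out 0.3 kcal/mol too large, which counts as a hit.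

Now I state the effect of the swap from one member to the other. In the calculation, the barrier in electronic energy above the separated molecules at ωB97M-V/def2-TZVP//B3LYP-D3(BJ)/def2-SVP in the gas phase of the chloro member lies 3.7 kcal/mol above that of the cyano member.

Next I go to the two transition states. The group stands on C1. I take N2-C1 now. In the optimised structures, N2-C1 at the transition state of the chloro member, 2.29 Å, is shorter than that bond at the transition state of the cyano member, 2.42 Å. Then I look at the other end of the alkyne, at C4. C8-C4 at the transition state of the cyano member, 2.10 Å, is shorter than that bond at the transition state of the chloro member, 2.24 Å.

How far have the forming bonds come? The bond orders are of Wiberg's kind, in the IAO basis, at B3LYP-D3(BJ)/def2-SVP. The mean share of their change in bond order that the two forming bonds have made at the transition state of the cyano member, 28%, and that at the transition state of the chloro member, 26%, are about the same. How evenly do they change? The synchronicity at the transition state of the cyano member, 0.71, is smaller than that at the transition state of the chloro member, 0.90. I note this for the cyano member: at the transition state of the cyano member, C8-C4 is further along than N2-C1. Where on the path do the two transition states stand? The transition state is early in both members.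

Where does each step end? The reaction energy in electronic energy between the separate, relaxed molecules of the two sides at ωB97M-V/def2-TZVP//B3LYP-D3(BJ)/def2-SVP in the gas phase for the cyano member, -49.1 kcal/mol, is higher than that for the chloro member, -54.8 kcal/mol.

Does the C8-C4 distance go along with the barrier here?

In this pair the lower barrier in electronic energy above the separated molecules at ωB97M-V/def2-TZVP//B3LYP-D3(BJ)/def2-SVP in the gas phase goes with the shorter C8-C4 distance at the transition state.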